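What does the step `Clc1cccc([C:5]([CH:3]=[C:7]=[O:8])=[O:6])c1.C[CH:4]=[O:10]>>C[C@H:4]1[O:6][C:5](c2cccc(Cl)c2)=[CH:3][C:7](=[O:8])[O:10]1` do to its bonds, and where does it stand in its class? Two bonds have to be made, O6-C4 and C7-O10. On the breaking side, C3-C7, O6-C5 and C4-O10 each drop to a single bond. As drawn, from left to right, this step is a [4+2] cycloaddition of an alpha-oxoketene with a carbonyl compound to a 1,3-dioxin-4-one. On the left stands the ketene partner, whose oxoketene unit is an open chain. Its C7 is double-bonded to both O8 and C3, and C3 carries one hydrogen and the ketone carbon C5. C5 is double-bonded to O6 and bears a phenyl ring with a chlorine atom meta to the point of attachment. The second molecule is acetaldehyde, whose C4 carries a methyl group and a hydrogen and is double-bonded to O10. Neither molecule on the left has a stereocentre. On the right stands a single molecule with a six-membered ring, whose atoms run O6, C5, C3, C7, O10, C4. In this ring C5-C3 rises to a double bond, with the chlorophenyl group on C5 and the hydrogen on C3. C7 is a carbonyl carbon with O8 outside the ring and O10 as its ring neighbour. C4, the former aldehyde carbon, lies between the two ring oxygens O6 and O10, and it carries the methyl group and a hydrogen. C4 is a stereocentre, drawn with one defined configuration. One set of geometries, optimised at B3LYP-D3(BJ)/def2-SVP, serves both levels; by reaction energy is meant the difference between the separate, relaxed molecules of the two sides; the energies are electronic, in the gas phase. This step's reaction energy reads -34.2 kcal/mol at B3LYP-D3(BJ)/def2-SVP and -27.4 kcal/mol at B3LYP-D3(BJ)/def2-TZVP: a shift of +6.8 kcal/mol. In this class, with 473 steps counted, the median shift is +7.6 kcal/mol, with eight of ten between +6.4 kcal/mol and +9.2 kcal/mol; this step, one of those counted, lies inside that span. On a further step of the class, add 7.6 kcal/mol to its reaction energy at B3LYP-D3(BJ)/def2-SVP to estimate the one at B3LYP-D3(BJ)/def2-TZVP; 1.6 kcal/mol is the margin, as far as that span reaches from the median; what the margin covers is the shift's spread among the counted steps, not the error of either level. Worked on this step, -34.2 kcal/mol plus 7.6 kcal/mol makes -26.6 kcal/mol; the value computed at B3LYP-D3(BJ)/def2-TZVP is -27.4 kcal/mol; the difference, 0.8 kcal/mol, is inside the margin.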